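Two bonds matter in `O=[N+]([O-])c1ccc([C:3]([O:4][CH2:9][CH:5]=[CH2:2])=[S:6])cc1>>O=[N+]([O-])c1ccc([C:3](=[O:4])[S:6][CH2:2][CH:5]=[CH2:9])cc1`: S6-C2 is the one to make and O4-C9 the one to break. The step drawn here, read from left to right, is a [3,3] rearrangement of an O-allylic thiono compound to the S-allylic thiolo compound, drawn as one step.

The left-hand molecule, `[CH2:2]=[CH:5][CH2:9][O:4][C:3](=[S:6])c1ccc([N+](=O)[O-])cc1`, is the thiono compound. Its central carbon, C3, has a double bond to the sulfur S6, a single bond to the oxygen O4 and a bond to a benzene ring. That ring has a nitro group on the carbon opposite the one joined to C3. O4 carries a three-carbon allyl chain through the methylene carbon C9. From C9 the chain runs to the carbon C5, which is double-bonded to the terminal methylene carbon C2. C2 and C9 each carry two hydrogens, and C5 carries one.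

The right-hand molecule, `[CH2:9]=[CH:5][CH2:2][S:6][C:3](=[O:4])c1ccc([N+](=O)[O-])cc1`, is the thiolo compound. Here S6 carries the allyl chain through C2, and C9 has become the terminal methylene carbon. At the central carbon, C3-O4 rises to a double bond and S6-C3 drops to a single bond. In the chain, C9-C5 rises to a double bond and C5-C2 drops to a single bond. At the transition state the reacting atoms form a ring of six atoms, in a boat shape.

Reaction energies are differences between the reactant and the product, each at its lowest located minimum; the energies are electronic, in the gas phase; both levels are run on one set of geometries, from B3LYP-D3(BJ)/def2-SVP. This step's reaction energy is -11.0 kcal/mol at M06-2X/def2-TZVP and -12.5 kcal/mol at ωB97M-V/def2-TZVP; the shift is -1.5 kcal/mol. Over 344 counted steps of this class, the median shift is -1.4 kcal/mol, with eight of ten between -1.8 kcal/mol and -1.1 kcal/mol; among those counted, this step lies inside that span. With a further step of this class in hand, the estimate of the reaction energy at ωB97M-V/def2-TZVP is the value at M06-2X/def2-TZVP less 1.4 kcal/mol, give or take 0.4 kcal/mol (how far that span reaches from its median); that margin is on the change of level alone. For this step the rule yields -11.0 kcal/mol less 1.4 kcal/mol, that is -12.4 kcal/mol; the calculation at ωB97M-V/def2-TZVP has -12.5 kcal/mol; the two values lie 0.1 kcal/mol apart, inside the margin.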